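`C/[N:1]=[CH:5]/[C:4](Br)=[CH:7]\[O:3][C:6](C)=O`

N1 carries a methyl group and a double bond to C5. C4 carries the bromine and stands between C5 and C7. C7 is bonded to O3, and O3 carries the acetyl group through its carbonyl carbon C6. The reaction as drawn is `C/[N:1]=[CH:5]/[C:4](Br)=[CH:7]\[O:3][C:6](C)=O>>C[N:1](/[CH:5]=[C:4](/Br)[CH:7]=[O:3])[C:6](C)=O`. As drawn, from left to right, this step is a 1,5-shift of an acyl group from oxygen to nitrogen. The new bond N1-C6 forms in this step, and O3-C6 breaks. In the drawing, C5-C4 and C7-O3 each rise to a double bond, while N1-C5 and C4-C7 each drop to a single bond.

The forecaster judged the imine nitrogen N1 to be a moderate nucleophile, weakened by conjugation and by the bromine on C4. It reasoned that the enol ester would offer a reasonable electrophile at C6. It argued that the flat chain would resist the approach of the nitrogen lone pair. The forecaster assumed that the gas phase would give no help to the developing charge separation. From all this the forecaster guessed a figure for the barrier. The forecaster reasoned that an amide and a conjugated aldehyde would outweigh the lost imine and enol ester, so the step should run downhill.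

As for the numbers, the level is ωB97M-V/def2-TZVP//B3LYP-D3(BJ)/def2-SVP in the gas phase and the energies are given in electronic energy, unless something else is named; a barrier is counted from the reactant at its lowest located minimum. The calculation gives the saddle point a 15.1 kcal/mol barrier in electronic energy above the reactant at its lowest located minimum at ωB97M-V/def2-TZVP//B3LYP-D3(BJ)/def2-SVP in the gas phase. The blind forecast of 27.0 kcal/mol for the barrier in electronic energy above the reactant at its lowest located minimum at ωB97M-V/def2-TZVP//B3LYP-D3(BJ)/def2-SVP in the gas phase came out 11.9 kcal/mol too high.

A second starting point lies on the path itself. From there the climb comes out as an 11.8 kcal/mol barrier in electronic energy above the minimum at the reactant end of the path at ωB97M-V/def2-TZVP//B3LYP-D3(BJ)/def2-SVP in the gas phase.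

The geometries can stay while the level changes. With the saddle point and the minima on both sides kept as optimised at B3LYP-D3(BJ)/def2-SVP, the barrier in electronic energy above the reactant at its lowest located minimum in the gas phase comes to 12.5 kcal/mol at B3LYP-D3(BJ)/def2-SVP, 16.6 kcal/mol at B3LYP/6-31G(d), 14.1 kcal/mol at B3LYP-D3(BJ)/def2-TZVP and 15.1 kcal/mol at ωB97M-V/def2-TZVP. Staying with the same functional, set against B3LYP-D3(BJ)/def2-SVP, B3LYP-D3(BJ)/def2-TZVP//B3LYP-D3(BJ)/def2-SVP raises the barrier, counted from the reactant at its lowest located minimum, by 1.6 kcal/mol, both in electronic energy in the gas phase. On the same footing, set against B3LYP-D3(BJ)/def2-SVP, B3LYP/6-31G(d)//B3LYP-D3(BJ)/def2-SVP raises the barrier, counted from the reactant at its lowest located minimum, by 4.1 kcal/mol, both in electronic energy in the gas phase.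

Continuum solvent comes last. For the first solvent, going from the gas phase to a conductor-like polarizable continuum model of acetonitrile at B3LYP-D3(BJ)/def2-SVP, in electronic energy, moves the barrier, counted from the reactant at its lowest located minimum, by 0.9 kcal/mol, which counts as about the same, and going from the gas phase to the SMD (solvation model based on density) continuum model of acetonitrile at B3LYP-D3(BJ)/def2-SVP, in electronic energy, lowers the barrier, counted from the reactant at its lowest located minimum, by 1.7 kcal/mol. For the second solvent, going from the gas phase to a conductor-like polarizable continuum model of toluene at B3LYP-D3(BJ)/def2-SVP, in electronic energy, moves the barrier, counted from the reactant at its lowest located minimum, by 0.5 kcal/mol, which counts as about the same, and going from the gas phase to the SMD (solvation model based on density) continuum model of toluene at B3LYP-D3(BJ)/def2-SVP, in electronic energy, lowers the barrier, counted from the reactant at its lowest located minimum, by 1.5 kcal/mol.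

The step leads to a -5.1 kcal/mol reaction energy in electronic energy between the minima at the two ends of the path at ωB97M-V/def2-TZVP//B3LYP-D3(BJ)/def2-SVP in the gas phase. The geometry's own level shows a -7.1 kcal/mol reaction energy in electronic energy between the minima at the two ends of the path at B3LYP-D3(BJ)/def2-SVP in the gas phase. The separate molecules show a -5.8 kcal/mol reaction energy in electronic energy between the separate, relaxed molecules of the two sides at ωB97M-V/def2-TZVP//B3LYP-D3(BJ)/def2-SVP in the gas phase. The blind forecast of -9.0 kcal/mol for the reaction energy in electronic energy between the separate, relaxed molecules of the two sides at ωB97M-V/def2-TZVP//B3LYP-D3(BJ)/def2-SVP in the gas phase came out 3.2 kcal/mol too low.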